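`CCOC(=O)N(C[CH:4]=[CH2:8])c1nc(N)c(/N=C(/C=C(/O)OCC)c2ccccc2)c[c:9]1`

Two bonds are in play here, C4-C9 and C8-C4, in `CCOC(=O)N(C[CH:4]=[CH2:8])c1nc(N)c(/N=C(/C=C(/O)OCC)c2ccccc2)c[c:9]1>>CCOC(=O)N1C[C@H:4]([CH2:8])[c:9]2cc(/N=C(/C=C(/O)OCC)c3ccccc3)c(N)nc21`. The drawing shows an attack of an aryl radical on an allyl group that closes a five-membered ring. C4-C9 forms, and no bond is drawn as breaking. C8-C4 becomes a single bond.

Now the surroundings of the reacting atoms. C9 is the pyridine ring carbon that carries the unpaired electron. One neighbour of C9 is the ring carbon bearing the nitrogen, and the other is a ring carbon with a hydrogen. That nitrogen holds the ethoxycarbonyl group and the allyl chain. C4 is the inner alkene carbon, joined to the methylene group on nitrogen. C8 is the terminal alkene carbon, and on the right of the drawing it carries the unpaired electron. The amino group and the imine side arm stand on other ring carbons.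

How close do C4 and C9 come at the saddle point? How far has C8-C4 stretched there? How high is the climb, and where does the step finish?

The saddle point has C4-C9 at 2.31 Å at the transition state, against a C4-C9 distance of 1.51 Å at the product end. On the alkene side, the calculation shows C8-C4 measuring 1.32 Å in the path's first minimum and a C8-C4 distance of 1.34 Å at the saddle. The single bond drawn on the right has a C8-C4 distance of 1.48 Å at the end of the path.

Now the height of the step: barriers count from the path's first minimum, in gas-phase free energy (298 K and 1 atm, Grimme's treatment of low modes). A neural network potential named OrbMol v2 supplied both energies and geometries. Reaching the transition state takes a barrier of 6.1 kcal/mol. The step finishes with a reaction energy of -32.2 kcal/mol between the minima at either end. The path began from a single starting conformer. The potential imitates ωB97M-V with def2-TZVPD.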